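How far does the barrier of the step between the two molecules named below differ from level to level on one set of optimised structures?

In `C[Si](C)(C)O[C:8]([CH:5]=[CH2:9])=[CH2:4]` the trimethylsilyloxy group sits on C8, an inner atom of the four-carbon chain C4, C8, C5, C9, and the two ends of that chain, C4 and C9, are methylene carbons. In `FC(F)[CH:6]=[O:2]` the aldehyde carbon C6 carries a hydrogen and the difluoromethyl group, and O2 is bonded to C6 alone. The drawn product is `C[Si](C)(C)O[C:8]1=[CH:5][CH2:9][C@H:6](C(F)F)[O:2][CH2:4]1`. Comparing the two sides, C9-C6 forms and C4-O2 forms, so a ring closes, and as drawn it holds the six atoms C8, C5, C9, C6, O2 and C4. C6-O2 drops to a single bond, as do C8-C4 and C9-C5, and C5-C8 rises to a double bond. The silyloxy group stays on C8 and the difluoromethyl group stays on C6.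

The step drawn here, read from left to right, is a hetero-Diels-Alder reaction of a diene with a heterodienophile.

At the saddle point the reacting atoms form a ring of six atoms, and the shape is endo. That saddle point and the minima on both sides were optimised at B3LYP-D3(BJ)/def2-SVP in gas phase; ωB97M-V/def2-TZVP and ωB97X-D/6-311+G(d,p) are single points on those geometries. Two questions are open. What does going to each of the single-point levels do to the barrier? And how high is the barrier at each level?

The level is B3LYP-D3(BJ)/def2-SVP in the gas phase, the energies are given in electronic energy and a barrier is counted from the separated molecules, unless something else is named. Take the two single-point levels in turn. From B3LYP-D3(BJ)/def2-SVP to ωB97M-V/def2-TZVP//B3LYP-D3(BJ)/def2-SVP the barrier, counted from the separated molecules, rises by 7.6 kcal/mol; both barriers are in electronic energy in the gas phase. The other single-point level is the next to look at, and from B3LYP-D3(BJ)/def2-SVP to ωB97X-D/6-311+G(d,p)//B3LYP-D3(BJ)/def2-SVP the barrier, counted from the separated molecules, rises by 6.3 kcal/mol; both barriers are in electronic energy in the gas phase.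

With the shifts stated, the heights themselves remain. Level after level on the same structures (the saddle point and the minima on both sides, from B3LYP-D3(BJ)/def2-SVP), the barrier in electronic energy above the separated molecules in the gas phase reads 14.4 kcal/mol at B3LYP-D3(BJ)/def2-SVP, 22.0 kcal/mol at ωB97M-V/def2-TZVP and 20.7 kcal/mol at ωB97X-D/6-311+G(d,p).

One quantity is still open: the energy of the whole step, from the two separate molecules to the ring. The calculation gives a -34.0 kcal/mol reaction energy at B3LYP-D3(BJ)/def2-SVP in the gas phase, in electronic energy, between the separate, relaxed molecules of the two sides. The single points on the same structures give a -32.2 kcal/mol reaction energy at ωB97M-V/def2-TZVP//B3LYP-D3(BJ)/def2-SVP in the gas phase, in electronic energy, between the separate, relaxed molecules of the two sides. The remaining entry is a -31.8 kcal/mol reaction energy at ωB97X-D/6-311+G(d,p)//B3LYP-D3(BJ)/def2-SVP in the gas phase, in electronic energy, between the separate, relaxed molecules of the two sides.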